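`Clc1ccc([N:9]=[N+:1]=[N-:6])cc1.O=C[CH:4]=[CH2:5]>>O=C[C@H:4]1[N:6]=[N:1][N:9](c2ccc(Cl)cc2)[CH2:5]1`

`O=S(=O)(c1ccccc1)[N:9]=[N+:1]=[N-:6].O=C[CH:4]=[CH2:5]>>O=C[C@H:4]1[N:6]=[N:1][N:9](S(=O)(=O)c2ccccc2)[CH2:5]1`

Read from left to right, both reactions drawn here are of one class: each is a 1,3-dipolar cycloaddition of an azide to an alkene.

In both the 4-chlorophenyl member and the phenylsulfonyl member, the alkene partner is the same molecule, acrolein, and the azide chain is the same unit of three nitrogens: N9 carries the substituent, N1 is the middle nitrogen with a formal positive charge, and N6 is the terminal nitrogen with a formal negative charge. In acrolein, C5 is the terminal methylene carbon and C4 is the carbon that carries the aldehyde group. Two bonds form, N9-C5 and N6-C4, and no bond breaks. C5-C4 drops to a single bond, and so does N9-N1. The aldehyde group takes no part in these bond changes and remains on C4. The one group that is changed sits directly on N9, an atom that takes up a new bond. In the 4-chlorophenyl member, N9 is bonded to a carbon of a benzene ring whose chlorine sits at the para position. In the phenylsulfonyl member, N9 is bonded to a sulfur that bears two oxygens and a phenyl ring. Each product is a neutral five-membered ring of C4, N6, N1, N9 and C5, with a double bond between N6 and N1, the aldehyde group on C4 and the changed group on N9.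

A barrier means, for both members, the height above the separated molecules; both media use one set of geometries, optimised in the gas phase; no lower barrier is named where the two lie within 1.0 kcal/mol; every barrier below is an electronic energy at B3LYP-D3(BJ)/def2-SVP.

In the gas phase one finds a barrier of 10.8 kcal/mol for the 4-chlorophenyl member and of 9.0 kcal/mol for the phenylsulfonyl member: the two lie 1.8 kcal/mol apart, and the phenylsulfonyl member has the lower barrier.

In a conductor-like polarizable continuum model of toluene, the 4-chlorophenyl member has a barrier of 11.3 kcal/mol and the phenylsulfonyl member one of 10.9 kcal/mol: 0.4 kcal/mol apart, and so too close to call.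

The change from the gas phase to the conductor-like model of toluene moves the 4-chlorophenyl member's barrier by +0.5 kcal/mol and the phenylsulfonyl member's by +1.9 kcal/mol: the gap (the phenylsulfonyl member's barrier less the 4-chlorophenyl member's) goes from -1.8 kcal/mol to -0.4 kcal/mol and so moves by 1.4 kcal/mol.

Across 490 counted pairs of 505 reactions in this class, a single barrier moves by a median of 0.8 kcal/mol, the gap of a pair by a median of 0.3 kcal/mol, signs left aside; eight of ten gaps stay within 0.6 kcal/mol; the order that is called in the gas phase, in 278 pairs, stands in the conductor-like model of toluene in 253, is turned round in none and is too close to call in 25; the count takes in this pair too.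

If a further pair of this class is in question, the estimate of the gap in the conductor-like model of toluene is the gap in the gas phase, to within 0.6 kcal/mol in eight cases of ten; a single barrier is another matter: its median move, 0.8 kcal/mol, is at least twice the gap's, 0.3 kcal/mol; these numbers leave aside how near the continuum model comes to the truth.

Worked on this pair: a move of 1.4 kcal/mol, beyond the allowance of 0.6 kcal/mol; the pair's order, called in the gas phase, comes too close to call in the conductor-like model of toluene.

How often such an estimate holds was counted on some computed cases of the class; for further cases it may hold less often.

Outside that comparison, on the same geometries, the more reliable ωB97M-V/def2-TZVP gives gas-phase barriers of 16.8 kcal/mol for the 4-chlorophenyl member and 16.9 kcal/mol for the phenylsulfonyl member. By those values the two barriers are too close to rank. In toluene, by the same solvent shifts as above, they become 17.3 kcal/mol for the 4-chlorophenyl member and 18.8 kcal/mol for the phenylsulfonyl member, so there the 4-chlorophenyl member has the lower barrier.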